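The step, as drawn: `[Rh+2:2]<-1<-2<-3<-4(<-[n:3]5c6-c(nnn6)c(O)[nH]c5-c5[cH:4]cncc5)([O:1]C(=[O:6])C)<-[cH]5[cH]1[cH-]2[cH]4[cH]35>>[Rh+2:2]<-1<-2<-3<-45(<-[cH]6[cH]1[cH]2[cH]4[cH-]63)(<-[O:1]=C(C)[OH:6])<-[n:3]1c([nH]c(O)c2-c1nnn2)-c1[c:4]5cncc1`. From the far end, a five-membered ring with three nitrogens in a row is fused to a six-membered ring holding N3, a second nitrogen carrying hydrogen, and a carbon carrying a hydroxy group. The carbon between those two nitrogens carries a pyridine ring, and the ring carbon beside that link is C4, with H4 on it. N3 then lends its electrons to Rh2, where the walk ends. In the starting complex Rh2 holds cyclopentadienyl and acetate. The acetate reaches the metal through O1, and its central carbon carries O6 and a methyl group. It is not drawn, but at the start C4 is in contact with Rh2. The origin of coordinates and energies is a neural network potential named OrbMol v2. In the drawing Rh2-C4 and H4-O6 form while C4-H4 breaks. What happens here is a metalation of an aromatic carbon by rhodium, with the proton passed to a bound carboxylate. The whole is a singly charged cation, taken without a counterion.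

The forecaster had the drawing, the type of step and a note on the start, and no number. It read the start as pre-organised, with the pyridyl C4-H4 bond already leaning toward the metal, leaving mainly an internal proton shift to free O6. It took the electron-poor pyridine ring and cationic metal to make H4 fairly acidic, and the plain cyclopentadienyl ring to leave rhodium electrophilic. Against that it set acetate's moderate basicity and the twist needed to bring the two rings nearly coplanar, and it settled on a modest barrier. It reasoned that a strong rhodium-aryl bond roughly offset the lost carboxylate bond to the metal, with acetic acid staying on through its carbonyl oxygen, and it pictured a step slightly downhill. It placed the saddle point late in metal-carbon bonding, with the proton still nearer carbon or roughly shared.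

Now the calculation. OrbMol v2 aims to copy ωB97M-V/def2-TZVPD; a small network taught at that level on like steps corrected the electronic energies. The barrier starts from the form with one free carboxylate arm, not from the chelate. Gas-phase electronic energy is meant, measured from the starting form. The step costs a 5.0 kcal/mol barrier. A single initial conformer stands behind the barrier. The guess of 9.0 kcal/mol for the barrier came out 4.0 kcal/mol too high. Zero-point energy is left out of the electronic energies, and a hydrogen moves in this step. The second minimum sits 18.6 kcal/mol below the first, and it faces 23.6 kcal/mol for the reverse step. The guess of -1.5 kcal/mol for end minus start lay 17.1 kcal/mol too high.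

On to the geometry. Rh2-C4 moves from 2.60 Å through 2.25 Å in the transition structure to 2.03 Å, and on Rh2-C4 in the transition state the forecaster gave 2.17 Å, which is 0.08 Å too short. C4-H4 is 1.09 Å before the step and 1.25 Å at the saddle point, and the guess for C4-H4 at the saddle point, 1.33 Å, ended up 0.08 Å too long. At the transition state H4-O6 is 1.43 Å, after the step 0.98 Å. The angle C4-H4-O6 is 160° at the saddle point. Rh2-O1 passes from 2.02 Å before the step to 2.05 Å at the transition state and to 2.14 Å after the step, while Rh2-N3 passes from 2.08 Å before the step to 2.09 Å in the transition state and to 2.08 Å after the step. The angle N3-Rh2-C4 is 76° in the transition structure and 78° after the step, and at the transition state the angle O1-Rh2-C4 comes to 101°. The earlier and later steps of the cycle were not computed.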